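`O=[C:6]=[CH2:7].C[Si](C)(C)[C:4]#[CH:2]>>C[Si](C)(C)[C:4]1=[CH:2][C:6](=O)[CH2:7]1`

`O=[C:6]=[CH2:7].COC[C:4]#[CH:2]>>COC[C:4]1=[CH:2][C:6](=O)[CH2:7]1`

As drawn, from left to right, either reaction is a [2+2] cycloaddition of a ketene with an alkyne to a cyclobutenone.

The single change between the two drawings is the group on C4: the trimethylsilyl member has a trimethylsilyl group there, and the methoxymethyl member has a methoxymethyl group. In the trimethylsilyl member, silicon is bonded straight to C4. In the methoxymethyl member, a methylene carbon is bonded to C4, and that carbon bears the methoxy oxygen. The other partner is the same ketene in both reactions, with C6 double-bonded to oxygen and to the methylene carbon C7. Each alkyne is terminal: C4 is triple-bonded to C2, and C2 carries a hydrogen. In both reactions, C7-C4 forms and C6-C2 forms, so the changed group stands on an atom that gains a bond. No two bonded atoms come apart: C7-C6 drops to a single bond, and C2-C4 ends as a double bond. Each product is a cyclobutenone, a four-membered ring with a ketone and a ring double bond. C6 is the ketone carbon, C7 is the ring methylene, and C4 still bears the changed group.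

Both members' barriers are counted from the separated molecules; all barriers here come from one level, B3LYP-D3(BJ)/def2-SVP, in the gas phase; both kinds of energy are computed on one set of geometries, optimised at B3LYP-D3(BJ)/def2-SVP, with the harmonic frequencies from there; two barriers that lie 1.0 kcal/mol or less apart count as too close to call; the free energies are for 298.15 K, each molecule taken as an ideal gas at 1 atm; the free energy, unlike the electronic energy, counts that two separate molecules give up free motion to reach one saddle point.

In electronic energy the barrier is 20.3 kcal/mol for the trimethylsilyl member and 22.1 kcal/mol for the methoxymethyl member: the two lie 1.8 kcal/mol apart, and the trimethylsilyl member has the lower barrier.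

In free energy one finds a barrier of 32.7 kcal/mol for the trimethylsilyl member and of 35.4 kcal/mol for the methoxymethyl member; the gap is 2.7 kcal/mol, and the lower barrier is the trimethylsilyl member's.

Between electronic energy and free energy the two barriers move by +12.4 kcal/mol (the trimethylsilyl member) and +13.3 kcal/mol (the methoxymethyl member): the gap (the methoxymethyl member's barrier less the trimethylsilyl member's) goes from +1.8 kcal/mol to +2.7 kcal/mol and so moves by 0.9 kcal/mol.

Among 66 counted pairs that 59 reactions of the class form, barriers move by 11.6 kcal/mol in the median, gaps by 1.0 kcal/mol, each taken without its sign; in eight of ten pairs the gap moves by 1.9 kcal/mol at most; the order that is called in electronic energy, in 57 pairs, stands in free energy in 51, is turned round in none and is too close to call in 6; this pair is among those counted.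

Where a further pair of the class comes in, the gap in free energy is usually found within 1.9 kcal/mol of the gap in electronic energy; a barrier by itself moves by 11.6 kcal/mol in the median, at least twice as far as a gap (1.0 kcal/mol); the 1.9 kcal/mol comes from the spread of the gaps' moves and says nothing of the error of the harmonic treatment.

This pair's gap moves by 0.9 kcal/mol, within the allowance of 1.9 kcal/mol; the trimethylsilyl member has the lower barrier in electronic energy and in free energy alike: the order holds.

How often such an estimate holds was counted on some computed cases of the class; for further cases it may hold less often.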